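Start with me at the reactant end of the path, with the two partners as drawn. You have an azide on a benzene ring that carries chlorine opposite it, and you have an alkyne with chlorine on one carbon and hydrogen on the other. Here is the step: `Clc1ccc([N:4]=[N+:9]=[N-:1])cc1.Cl[C:7]#[CH:2]>>Clc1ccc(-[n:4]2[n:9][n:1][c:7](Cl)[cH:2]2)cc1`. The step drawn here, read from left to right, is a 1,3-dipolar cycloaddition of an azide to an alkyne.

Read the labels with care. The azide chain runs N4, N9, N1, and N4 is the atom that holds the benzene ring. In the drawing, N9 carries the formal plus charge and N1 the formal minus charge. In the alkyne, C7 holds the chlorine, C2 holds the hydrogen, and C2-C7 is drawn as a triple bond. Two bonds form: N4-C2 and N1-C7. Now trace the new ring through the atoms: from N4 you go to N9, on to N1, across to C7, on to C2, and back to N4. The product is drawn with a five-membered ring and with no formal charges. Its substituents stay where they were: the chlorophenyl group on N4, the chlorine on C7, the hydrogen on C2.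

Let us follow these atoms along the path. What follows is electronic energy at B3LYP-D3(BJ)/def2-SVP in the gas phase, with each barrier counted from the complex of the two partners, wherever nothing else is named. The bond orders are of Wiberg's kind, in the IAO basis. Keep your eye on the two pairs, N4 with C2 and N1 with C7: 4% of the way along the stretch of the path in which the bonds change, the electronic energy at B3LYP-D3(BJ)/def2-SVP in the gas phase lies 14.7 kcal/mol above the complex of the two partners; N4-C2 measures 2.41 Å (bond order 0.08), N1-C7 measures 2.51 Å (0.08).

Where does the transition state lie? 29% of the stretch of the path in which the bonds change lies before the transition state.

How high does the path go there? The calculation gives a 20.6 kcal/mol barrier at B3LYP-D3(BJ)/def2-SVP in the gas phase, in electronic energy, above the complex of the two partners, and right beside it stands a 24.6 kcal/mol barrier at ωB97M-V/def2-TZVP//B3LYP-D3(BJ)/def2-SVP in the gas phase, in electronic energy, above the complex of the two partners.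

How far have the forming bonds come at that saddle point? Early or late is judged here by the bond orders: on average the two forming bonds have come 22% of their way at the transition state (early under 40%, late over 60%), which makes it early; the place on the way, in per cent of the stretch, is a second measure. The path has a single stage.

Now look once more at N4 with C2 and N1 with C7: 99% of the way along the stretch of the path in which the bonds change, the electronic energy at B3LYP-D3(BJ)/def2-SVP in the gas phase lies 52.2 kcal/mol below the complex of the two partners; N4-C2 measures 1.47 Å (bond order 1.16), N1-C7 measures 1.38 Å (1.26). The path goes on beyond the point at 99% of that stretch: the energy there is still 17.9 kcal/mol above the minimum at the product end of the path. The step as a whole has a reaction energy of -70.1 kcal/mol at B3LYP-D3(BJ)/def2-SVP in the gas phase, in electronic energy, between the minima at the two ends of the path.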